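`C[C@@H:4]1[CH:2]=[C:7](c2ccc(Cl)cc2)[CH2:5][C:9](=O)[O:1]1`

Two bonds have to break, C5-C9 and C4-O1, and no bond forms between atoms that were apart in the reactant. The other changes are changes of order: C5-C7 rises to a double bond, C2-C4 rises to a double bond, O1-C9 rises to a double bond, and C7-C2 drops to a single bond. The whole reaction with its labels, for my own reference: `C[C@@H:4]1[CH:2]=[C:7](c2ccc(Cl)cc2)[CH2:5][C:9](=O)[O:1]1>>C/[CH:4]=[CH:2]\[C:7](c1ccc(Cl)cc1)=[CH2:5].O=[C:9]=[O:1]`.

The starting molecule `C[C@@H]1C=C(c2ccc(Cl)cc2)CC(=O)O1` is a six-membered ring with one oxygen among its ring atoms. With labels it reads `C[C@@H:4]1[CH:2]=[C:7](c2ccc(Cl)cc2)[CH2:5][C:9](=O)[O:1]1`. Walking round the ring: O1 is bonded to the carbonyl carbon C9, C9 to the methylene carbon C5, C5 to C7, C7 through the ring double bond to C2, C2 to C4, and C4 back to O1.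

Now the groups. C9 carries the carbonyl oxygen outside the ring. C7 carries a para-chlorophenyl group. C4 carries a methyl group and one hydrogen, and it is the one stereocentre of the molecule. C2 carries one hydrogen, C5 two hydrogens, and neither has any further group.

Two molecules come out. The diene `C=C(/C=C\C)c1ccc(Cl)cc1`, labelled `C/[CH:4]=[CH:2]\[C:7](c1ccc(Cl)cc1)=[CH2:5]`, keeps the chain C4, C2, C7, C5. The methyl group stays on C4, which is now a vinylic carbon and no stereocentre. The para-chlorophenyl group stays on C7, an inner carbon of the diene, and C5 is the terminal methylene end. The methyl group and C7 are drawn on the same side of the double bond at C2 and C4. The other product is carbon dioxide, `O=[C:9]=[O:1]`, made up of C9, O1 and the old carbonyl oxygen.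

55 reactions that we have computed ourselves make up a card of this reaction's class: each, as drawn, a retro-hetero-Diels-Alder loss of carbon dioxide from a 3,6-dihydro-2-pyranone to a diene, each with a path that joins its two ends; all of them are computed here along the path that forms the new stereogenic double bond in the (Z) form, and start from a 3,6-dihydro-2-pyranone with groups at position 6 and on the double bond. The level is ωB97M-V/def2-TZVP//B3LYP-D3(BJ)/def2-SVP in the gas phase, the energies are electronic, and a barrier counts from the minimum at the reactant end of the path. The card's barriers have a median of 46.4 kcal/mol; eight of ten lie between 42.1 kcal/mol and 50.2 kcal/mol. Tried on its own members, each left out in turn, the median of the others misses the calculated barrier by 2.9 kcal/mol on the mean; 31% of these estimates lie within two kcal/mol. For this reaction the estimate, the median of the other members, is 46.4 kcal/mol. The barrier from the calculation itself is 48.7 kcal/mol. Against the card's middle eight tenths this barrier lies inside the span. The estimate is 2.3 kcal/mol too low; this miss is smaller than the card's mean error, 2.9 kcal/mol. At the saddle point, C5-C9: between 1.72 Å and 1.79 Å in eight of ten of the card's reactions, 1.76 Å by the card's estimate, 1.75 Å in the calculation; C4-O1: between 2.19 Å and 2.29 Å in eight of ten of the card's reactions, 2.25 Å by the card's estimate, 2.28 Å in the calculation. Judged by how far the bond changes have come, the transition state is central.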